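`Fc1ccc([N:2]=[N+:5]=[N-:9])cc1.C/[CH:7]=[CH:1]/C=O>>C[C@@H:7]1[N:9]=[N:5][N:2](c2ccc(F)cc2)[C@H:1]1C=O`

`C[Si](C)(C)[N:2]=[N+:5]=[N-:9].C/[CH:7]=[CH:1]/C=O>>C[Si](C)(C)[N:2]1[N:5]=[N:9][C@@H:7](C)[C@@H:1]1C=O`

The pair shown is made of two reactions of a single class: from left to right as drawn, a 1,3-dipolar cycloaddition of an azide to an alkene each time.

The one change between the two structures lies on N2: the 4-fluorophenyl member has a 4-fluorophenyl group there, the trimethylsilyl member a trimethylsilyl group. On the left-hand side of each reaction stand two separate molecules. One is the azide, an open chain of three nitrogens, N2, N5 and N9, with a formal positive charge on N5 and a formal negative charge on N9. The other is an alkene with the double bond C1-C7, a carbonyl group on C1 and a methyl group on C7. On the right-hand side stands one molecule, a five-membered ring of N2, N5, N9, C7 and C1, and the formal charges are gone. In both members two bonds form: N2-C1 forms, and N9-C7 forms. N2-N5 drops to a single bond, and C1-C7 drops to a single bond. No connection between two atoms of the left-hand side is gone altogether. The changed group is bonded to N2, an atom whose bonds change, on each side. N2 is the end of the azide chain on the left and a ring atom bonded to N5 and C1 on the right. In the 4-fluorophenyl member a carbon of the benzene ring is the atom bonded to N2, and fluorine stands on the ring carbon opposite that one. In the trimethylsilyl member silicon is the atom bonded to N2, and it carries three methyl groups.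

Which member has the lower, that is the more negative, reaction energy is said only for differences above 1.0 kcal/mol; either member's reaction energy is a difference between the separate, relaxed molecules of the two sides: right-hand side less left-hand side; at neither level is a structure relaxed again: reactants and products stand as optimised at B3LYP-D3(BJ)/def2-SVP; gas phase and electronic energy are common to the four reaction energies.

Taken at B3LYP-D3(BJ)/def2-SVP, the reaction energy is -22.9 kcal/mol in the 4-fluorophenyl member's case and -17.2 kcal/mol in the trimethylsilyl member's: a difference of 5.7 kcal/mol, and the 4-fluorophenyl member lies lower.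

The reaction energies at B3LYP-D3(BJ)/def2-TZVP are -16.4 kcal/mol (the 4-fluorophenyl member) and -10.4 kcal/mol (the trimethylsilyl member); the difference comes to 6.0 kcal/mol, and the lower value belongs to the 4-fluorophenyl member.

Subtracting the 4-fluorophenyl member's reaction energy from the trimethylsilyl member's gives the energy of a formal exchange: the trimethylsilyl member's reaction forwards, the 4-fluorophenyl member's backwards.

Between B3LYP-D3(BJ)/def2-SVP and B3LYP-D3(BJ)/def2-TZVP the shifts in reaction energy are +6.5 kcal/mol for the 4-fluorophenyl member, +6.8 kcal/mol for the trimethylsilyl member; that takes the difference from +5.7 kcal/mol to +6.0 kcal/mol: a change of 0.3 kcal/mol.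

In this class, where 490 pairs of 505 reactions are counted, signs aside, the median is 6.8 kcal/mol for a reaction energy's shift and 0.4 kcal/mol for a difference's change, and 0.9 kcal/mol bounds the change in eight pairs out of ten; of 350 pairs with a lower member at B3LYP-D3(BJ)/def2-SVP, that member is still the lower at B3LYP-D3(BJ)/def2-TZVP in 299, the other one in 1, and the call is too close in 50; this pair was itself counted.

In the case of one more pair from this class, estimate the difference at B3LYP-D3(BJ)/def2-TZVP by the one at B3LYP-D3(BJ)/def2-SVP; eight times out of ten the two lie within 0.9 kcal/mol; in 299 of the 350 ranked pairs the lower member stays the same; single reaction energies are shifted at least twice as much, 6.8 kcal/mol against 0.4 kcal/mol in the median; agreement between the two settings is counted; the accuracy of either level is a separate matter.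

The rule, applied to this pair, misses by 0.3 kcal/mol, within the 0.9 kcal/mol allowed; at B3LYP-D3(BJ)/def2-SVP as at B3LYP-D3(BJ)/def2-TZVP, the lower reaction energy belongs to the 4-fluorophenyl member.

How often such an estimate holds was counted on some computed cases of the class; for further cases it may hold less often.

On the same geometries the more reliable ωB97M-V/def2-TZVP gives reaction energies of -26.7 kcal/mol for the 4-fluorophenyl member and -20.7 kcal/mol for the trimethylsilyl member.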